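`CC(=O)OC[C:1]1=[CH:5][C@H:9](C)[S:7](=O)(=O)[CH2:6]1>>CC(=O)OC[C:1](/[CH:5]=[CH:9]/C)=[CH2:6].O=[S:7]=O`

`C[C@H:9]1[CH:5]=[C:1](C2CCCC2)[CH2:6][S:7]1(=O)=O>>C/[CH:9]=[CH:5]/[C:1](C1CCCC1)=[CH2:6].O=[S:7]=O`

As drawn, from left to right, either reaction is a cheletropic loss of sulfur dioxide from a 3-sulfolene to a diene.

The ring and its methyl group stay the same in the acetoxymethyl member and the cyclopentyl member: each reactant is a five-membered cyclic sulfone with one carbon-carbon double bond. S7 carries two oxygen atoms and is bonded to C9 and C6. C9 is a stereocentre bearing the methyl group and one hydrogen, and it is bonded to C5. C5 bears one hydrogen and is double-bonded to C1, and C6 is the ring methylene between C1 and S7. In both reactions, C9-S7 and C6-S7 break, and no bond forms between atoms that were unbonded. C9-C5 rises to a double bond, C1-C6 rises to a double bond, and C5-C1 drops to a single bond. The one group that is changed sits on C1: an acetoxymethyl group in the acetoxymethyl member, a cyclopentyl group in the cyclopentyl member. C1 lies on neither breaking bond; it stands next to C6, an end of C6-S7. The products are sulfur dioxide, which holds S7, and an open-chain diene with a terminal methylene at C6, the changed group on C1, and a trans double bond between C5 and C9.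

The zero of both barriers is the reactant at its lowest located minimum; the barriers are given in electronic energy, in the gas phase; both levels use one set of geometries, optimised at B3LYP-D3(BJ)/def2-SVP; no lower barrier is named where the two lie within 1.0 kcal/mol. The acetoxymethyl member's barrier stands at 16.2 kcal/mol and the cyclopentyl member's at 18.7 kcal/mol at B3LYP-D3(BJ)/def2-SVP; between the two lies a gap of 2.5 kcal/mol, the acetoxymethyl member being the lower. At B3LYP-D3(BJ)/def2-TZVP, the acetoxymethyl member has a barrier of 22.2 kcal/mol and the cyclopentyl member one of 23.6 kcal/mol; between the two lies a gap of 1.4 kcal/mol, the acetoxymethyl member being the lower. The barriers move by +6.0 kcal/mol for the acetoxymethyl member and by +4.9 kcal/mol for the cyclopentyl member between B3LYP-D3(BJ)/def2-SVP and B3LYP-D3(BJ)/def2-TZVP: the gap (the cyclopentyl member's barrier less the acetoxymethyl member's) goes from +2.5 kcal/mol to +1.4 kcal/mol and so moves by 1.1 kcal/mol. Across 438 counted pairs of 294 reactions in this class, the sizes of the moves have these medians: 4.9 kcal/mol for a barrier, 0.5 kcal/mol for a gap; for eight of ten gaps the move is 1.2 kcal/mol or less; 266 of the pairs have a gap that is called at B3LYP-D3(BJ)/def2-SVP: at B3LYP-D3(BJ)/def2-TZVP the order is kept in 223 of these, turned round in none and too close to call in 43; the count takes in this pair too. When a further pair of the class is taken up, the estimate of the gap at B3LYP-D3(BJ)/def2-TZVP is the gap at B3LYP-D3(BJ)/def2-SVP, to within 1.2 kcal/mol in eight cases of ten; the barriers themselves move at least twice as far: 4.9 kcal/mol in the median against 0.5 kcal/mol; these numbers leave aside how near either level comes to the truth. With 1.1 kcal/mol, the move of this pair's gap lies within the allowance of 1.2 kcal/mol; the acetoxymethyl member has the lower barrier at B3LYP-D3(BJ)/def2-SVP and at B3LYP-D3(BJ)/def2-TZVP alike: the order holds.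

How often such an estimate holds was counted on some computed cases of the class; for further cases it may hold less often.

On the same geometries the more reliable ωB97M-V/def2-TZVP gives barriers of 30.7 kcal/mol for the acetoxymethyl member and 33.3 kcal/mol for the cyclopentyl member.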